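`[H]/[N:2]=[CH:3]/OC(N)=O`

Question: follow the shift of H3 from C3 to N2 in `[H]/[N:2]=[CH:3]/OC(N)=O` along its computed path, and say where the transition state lies and what the barrier is.

At the reactant end of the path the molecule is `[H]/[N:2]=[CH:3]/OC(N)=O`. C3 is doubly bonded to N2, carries H3, and is joined through an oxygen atom to a carbamoyl group. N2 carries one hydrogen of its own. In the product `NC(=O)O[C-:3]=[NH2+:2]` the same skeleton remains, but C3 has no hydrogen and is drawn with a negative formal charge, while N2 holds two hydrogens and is drawn with a positive one. Reading the two drawings side by side gives the bonds that change. C3-H3 breaks. N2-H3 forms. H3 moves between two atoms that are themselves bonded to each other, and the carbamate part of the molecule is drawn alike on both sides.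

Three things are open. Where do the atoms stand, and what is the energy, at points near the two ends of the stretch in which the bonds change? Where in that stretch does the transition state lie? How high is the barrier?

Two conventions come before any number. On the energies, what follows is electronic energy at B3LYP-D3(BJ)/def2-SVP in the gas phase wherever nothing else is named, with each barrier counted from the minimum at the reactant end of the path. On the bonding, bond orders are Wiberg bond orders in the IAO basis.

The thing to look at near the start of the stretch is H3 between its two neighbours, that is, its distance to C3 and its distance to N2. In the calculation, at 20% of the stretch of the path in which the bonds change the electronic energy at B3LYP-D3(BJ)/def2-SVP in the gas phase is 77.1 kcal/mol above the minimum at the reactant end of the path, with N2-H3 at 1.49 Å (bond order 0.16), C3-H3 at 1.21 Å (0.76).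

Next comes the top of the path. As for its place, the transition state lies at 47% of the stretch of the path in which the bonds change. In terms of the bonds, judged by how far the bond changes have come, the transition state is central. How far has each of the two bonds come around there? For the new bond, N2-H3 is half changed at 49% of the stretch of the path in which the bonds change; for the old one, C3-H3 is half changed at 48% of that stretch. Does the path pause anywhere between its ends? On that point, the path has a single stage.

Now the height. The top of this path corresponds to an 87.0 kcal/mol barrier in electronic energy above the minimum at the reactant end of the path at B3LYP-D3(BJ)/def2-SVP in the gas phase. A single-point energy on the same geometries yields an 84.7 kcal/mol barrier in electronic energy above the minimum at the reactant end of the path at ωB97M-V/def2-TZVP//B3LYP-D3(BJ)/def2-SVP in the gas phase.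

What remains is the product side of the stretch. There the things to look at are again the two distances from H3, now with N2 as the atom that is to keep it, and the energy that belongs to that arrangement. Near the end of the stretch, at 91% of the stretch of the path in which the bonds change the electronic energy at B3LYP-D3(BJ)/def2-SVP in the gas phase is 71.9 kcal/mol above the minimum at the reactant end of the path, with N2-H3 at 1.08 Å (bond order 0.77), C3-H3 at 1.58 Å (0.13).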